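What the forecaster could see was limited to the drawn structures, the list of bonds that change, and the level and medium of the question; no energy, no length and no bond order of the calculation was available to it. The reaction is `N#C/[CH:5]=[CH:9]/[CH:7]=[CH2:1].CN1C(=O)[CH:4]=[CH:6]C1=O>>CN1C(=O)[C@H:4]2[CH2:1][CH:7]=[CH:9][C@@H:5](C#N)[C@H:6]2C1=O`, and partner A is `[CH2:1]=[CH:7]/[CH:9]=[CH:5]/C#N`, which bears C1, C5, C7 and C9, and partner B is `CN1C(=O)[CH:4]=[CH:6]C1=O`, which bears C4 and C6. In partner A the cyano group stands on C5, while C1 is an unsubstituted methylene end. In partner B, C4 and C6 each sit next to a carbonyl group of the imide ring. As drawn, C1-C4 forms and C5-C6 forms, C7-C9 rises to a double bond, and C1-C7, C9-C5 and C4-C6 each drop to a single bond. The reacting atoms form a ring of six at the endo transition state.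

The forecaster reasoned that the cyano group draws electron density out of one partner and that the carbonyl groups do the same in the other. It reasoned that this mismatch should push the barrier above that of a diene without such a group. For the geometry, the forecaster argued that C1 could come close to C4 at small cost. The cyano group on C5 was expected to stabilise developing character there and to hamper the approach to C6, so C5-C6 should be the longer of the two contacts. The forecaster judged that both contacts would stay beyond single-bond length, and it concluded that the transition state would be central.

Turning to the optimised saddle point, which carries a single imaginary frequency of 433i cm-1, the geometry comes before any energy. The contact at the methylene end appears as C1-C4 measuring 2.17 Å at the transition state. On this length, the forecast of 2.20 Å for C1-C4 is 0.03 Å longer than the calculated value and counts as a hit. At the carbon that bears the cyano group the structure has C5-C6 measuring 2.36 Å. The forecast of 2.40 Å for C5-C6 is 0.04 Å longer than the calculated value and counts as a hit.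

For the energies a convention is needed: unless something else is named, an energy here is an electronic energy at PBE0-D3(BJ)/def2-TZVP on geometries from B3LYP-D3(BJ)/def2-SVP in the gas phase, and a barrier is counted from the separated molecules. A decomposition is available at the level of the geometry, where the 18.2 kcal/mol of electronic energy to distort partner A, the 8.6 kcal/mol of electronic energy to distort partner B and the electronic interaction energy of -18.7 kcal/mol between them add up to the barrier of 8.1 kcal/mol in electronic energy above the separated molecules at B3LYP-D3(BJ)/def2-SVP in the gas phase. The choice of functional and basis set also matters to the figure: on the geometries optimised at B3LYP-D3(BJ)/def2-SVP, the saddle point's and those of the minima on both sides, the barrier in electronic energy above the separated molecules in the gas phase comes to 8.1 kcal/mol at B3LYP-D3(BJ)/def2-SVP, 12.5 kcal/mol at B3LYP-D3(BJ)/def2-TZVP, 12.3 kcal/mol at ωB97X-D/def2-SVP, 16.7 kcal/mol at ωB97X-D/def2-TZVP and 9.8 kcal/mol at PBE0-D3(BJ)/def2-TZVP. The value against which the estimate has to be set is a barrier of 9.8 kcal/mol in electronic energy above the separated molecules at PBE0-D3(BJ)/def2-TZVP//B3LYP-D3(BJ)/def2-SVP in the gas phase. Concerning the height of the climb, the blind forecast of 19.0 kcal/mol for the barrier in electronic energy above the separated molecules at PBE0-D3(BJ)/def2-TZVP//B3LYP-D3(BJ)/def2-SVP in the gas phase lies 9.2 kcal/mol over the calculated value.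

What remains is the place of the saddle point along the path, which is read from bond orders; charges are IAO charges and bond orders are Wiberg bond orders in the IAO basis, at B3LYP-D3(BJ)/def2-SVP. By that measure, C1-C4 has made 38% of its change in bond order at the transition state, and C5-C6 has made 29% of its change in bond order. On average the two forming bonds stand at 34% of their change in bond order. As to the position, the blind forecast that the transition state would be central does not hold: the transition state is early.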